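`FC(F)[C:3]1=[CH:10][C:4](=[O:6])[C:8](=[O:9])[O:2]1>>FC(F)[C:3]([CH:10]=[C:4]=[O:6])=[O:2].[C-:8]#[O+:9]`

`CCOC(=O)[C:3]1=[CH:10][C:4](=O)[C:8](=[O:9])[O:2]1>>CCOC(=O)[C:3]([CH:10]=[C:4]=O)=[O:2].[C-:8]#[O+:9]`

Read from left to right, both reactions drawn here are of one class: each is a loss of carbon monoxide from a furan-2,3-dione to an alpha-oxoketene.

The single change between the two structures is the group on C3: the difluoromethyl member carries a difluoromethyl group there, the ethoxycarbonyl member an ethyl ester joined through its carbonyl carbon. Each reactant is a five-membered ring of one oxygen and four carbons, with two adjacent carbonyl groups and one carbon-carbon double bond. The ring runs O2, C3, C10, C4, C8 and back to O2; C3 and C10 share the double bond, and C4 and C8 are the carbonyl carbons, with O9 on C8. In both reactions two bonds break, O2-C8 and C8-C4, and no new atom pair is joined. O2-C3 rises to a double bond, C10-C3 drops to a single bond, C4-C10 rises to a double bond, and C8-O9 rises to a triple bond. The varied group sits on an atom that keeps all its neighbours: C3 breaks no bond, and it stands next to O2, one end of a breaking bond. C8 and O9 leave as carbon monoxide. The other product is an open chain: C3 is a ketone carbon bearing the varied group, and C10 links it to the ketene carbon C4.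

Two barriers that lie 1.0 kcal/mol or less apart count as too close to call; every barrier below is an electronic energy in the gas phase; a barrier means, for both members, the height above the reactant at its lowest located minimum; the geometries come from B3LYP-D3(BJ)/def2-SVP for both levels. At M06-2X/def2-TZVP the barrier is 25.2 kcal/mol for the difluoromethyl member and 26.2 kcal/mol for the ethoxycarbonyl member; at 1.0 kcal/mol apart the two are too close to call. At ωB97M-V/def2-TZVP one finds a barrier of 24.6 kcal/mol for the difluoromethyl member and of 25.7 kcal/mol for the ethoxycarbonyl member, a gap of 1.1 kcal/mol with the difluoromethyl member as the lower. The change from M06-2X/def2-TZVP to ωB97M-V/def2-TZVP moves the difluoromethyl member's barrier by -0.6 kcal/mol and the ethoxycarbonyl member's by -0.5 kcal/mol; the gap, the ethoxycarbonyl member's barrier less the difluoromethyl member's, goes from +1.0 kcal/mol to +1.1 kcal/mol: a move of 0.1 kcal/mol. Across 345 counted pairs of 238 reactions in this class, the median size of a barrier's move is 1.2 kcal/mol, that of a gap's move 0.2 kcal/mol; 0.6 kcal/mol or less is the move of eight gaps in ten; 196 of the pairs have a gap that is called at M06-2X/def2-TZVP: at ωB97M-V/def2-TZVP the order is kept in 186 of these, turned round in none and too close to call in 10; the count takes in this pair too. Should a further pair of this class come up, the estimate of the gap at ωB97M-V/def2-TZVP is the gap at M06-2X/def2-TZVP, to within 0.6 kcal/mol in eight cases of ten; a single barrier is another matter: its median move, 1.2 kcal/mol, is at least twice the gap's, 0.2 kcal/mol; the 0.6 kcal/mol comes from the spread of the gaps' moves and says nothing of the error of either level. This pair's own move of the gap, 0.1 kcal/mol, lies within the 0.6 kcal/mol that covers eight cases of ten; the order of the two is too close to call at M06-2X/def2-TZVP and called at ωB97M-V/def2-TZVP, with the difluoromethyl member the lower.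

How often such an estimate holds was counted on some computed cases of the class; for further cases it may hold less often.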